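An acetyl group and a pyridine ring sit beside the reacting atoms in `CC(=O)[C:2]#[N+:9][O-:4].c1ccc([C:8]#[CH:6])nc1>>CC(=O)[c:2]1[n:9][o:4][c:8](-c2ccccn2)[cH:6]1`. As drawn, from left to right, this step is a 1,3-dipolar cycloaddition of a nitrile oxide to an alkyne.

On the left stands `CC(=O)[C:2]#[N+:9][O-:4]`, a nitrile oxide: a chain of three atoms, C2, N9 and O4, with a triple bond C2-N9, a formal plus charge on N9 and a formal minus charge on O4. Its carbon end, C2, carries the acetyl group, joined through the carbonyl carbon. O4 is the terminal atom and bears nothing further. The partner `[CH:6]#[C:8]c1ccccn1` is a pyridine with an ethynyl group on the ring carbon next to the ring nitrogen. Its triple bond C6-C8 has two different ends: C8 is joined to the pyridine ring, and C6 is the terminal carbon and bears one hydrogen.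

Two bonds form in this step, C2-C6 and O4-C8. The carbon end of the nitrile oxide meets the hydrogen-bearing alkyne carbon, and the oxygen end meets the alkyne carbon that holds the pyridine ring. At the saddle point the reacting atoms C2, N9, O4, C8 and C6 make up a ring of five atoms.

The product is an isoxazole: a new five-membered ring, uncharged as drawn, with N9 and O4 as neighbours in it. There C2 bears the acetyl group, C6 its hydrogen and C8 the pyridine ring, and C2-N9 and C6-C8, triple in the reactants, are ring bonds.

Counted from the separated molecules: electronic energies, gas phase, geometries from B3LYP-D3(BJ)/def2-SVP throughout. At B3LYP-D3(BJ)/def2-SVP this step's barrier is 4.2 kcal/mol, at B3LYP-D3(BJ)/def2-TZVP 6.6 kcal/mol: a move by +2.4 kcal/mol. The 111 steps of its class computed alike show +2.8 kcal/mol in the median for that change, eight of ten between +2.2 kcal/mol and +3.8 kcal/mol: this step lies inside that span. A next step of this class computed alike: its barrier at B3LYP-D3(BJ)/def2-SVP plus the class's median, give or take 1.0 kcal/mol, is what to expect at B3LYP-D3(BJ)/def2-TZVP: it held in eight of ten or more of these steps. For this step the sum is 7.0 kcal/mol and the barrier at B3LYP-D3(BJ)/def2-TZVP 6.6 kcal/mol: 0.4 kcal/mol apart, within the allowance; with nothing added the two barriers lie 2.4 kcal/mol apart; this step is itself among the 111 steps counted.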